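As drawn in `C[C-:6]=[N+:3]=[C:8](C)[CH:1](N)[CH2:7]C>>C/[C:6](=[N:3]/[C:8](C)=[CH:1]/N)[CH2:7]C`, methyl groups sit on C6 and C8, while C1 carries an amino group, one hydrogen and an ethyl group attached through its methylene carbon C7. The steps of one class all share one pattern of changing bonds between the same elements; in this step a carbon-carbon bond forms, a carbon-carbon bond breaks, a carbon-carbon single bond becomes a double bond and a carbon-nitrogen double bond becomes a single bond; the members are steps that start from one molecule, taken from a public data set and computed anew. The class takes in which changing bonds share an atom and leaves out all else in a structure; in size the members go up to 9 non-hydrogen atoms. The reactant is an open chain that runs from C6 through N3 and C8 to C1. N3 stands between two double bonds, one to C6 and one to C8, and the drawing puts a formal negative charge on C6 and a formal positive charge on N3, so the molecule is neutral overall. C1 is a saturated carbon joined to C8 by a single bond, and C6 and C1 are the two ends of this four-atom chain. The ethyl group is the migrating unit: C7-C1 breaks and C7-C6 forms, so C7 passes from one end of the chain to the other. In the same step C8-N3 drops to a single bond and C8-C1 rises to a double bond. The product carries no formal charges: C6 now bears the methyl and ethyl groups, and C1, with its amino group and hydrogen, is an alkene carbon. Gas phase, electronic energies, barriers from the minimum at the reactant end of the path; the geometries come from B3LYP-D3(BJ)/def2-SVP. -1.7 kcal/mol: by so much this step's barrier moves from B3LYP/def2-SVP, 50.8 kcal/mol, to B3LYP-D3(BJ)/def2-SVP, 49.1 kcal/mol. Eight of ten of the 38 steps of its class computed alike show a move between -2.1 kcal/mol and -0.4 kcal/mol, with a median of -1.3 kcal/mol: this step lies inside that span. Take the barrier at B3LYP/def2-SVP of a next step computed alike and add the median of its class; the barrier at B3LYP-D3(BJ)/def2-SVP should lie within 0.9 kcal/mol of that: eight of ten or more of the counted steps lay inside. Left as it stands, this step's 50.8 kcal/mol at B3LYP/def2-SVP lies 1.7 kcal/mol from its barrier at B3LYP-D3(BJ)/def2-SVP; with the median added the sum reads 49.5 kcal/mol and misses by 0.4 kcal/mol: within the allowance. This step belongs to the 38 steps counted.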